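Let us put `[H]/N=[CH:6]\[N:8](C)[C:4](O)=[O:5]` on the board and read what sits around the reacting atoms. N8 carries three things: a methyl group, the carbon C4 and the carbon C6. C4 is the carbon of a carboxylic acid group, with a hydroxyl oxygen on one side and the doubly bonded O5 on the other. C6 bears one hydrogen and is doubly bonded to an imine nitrogen that has a hydrogen of its own. The product is `[H]/N=[CH:6]\[O:5]/[C:4](O)=[N:8]/C`. Here C6, with its imine group untouched, hangs on O5. So the formimidoyl group moves from nitrogen to oxygen: N8-C6 breaks and C6-O5 forms. In the drawings C4-O5 drops to a single bond, and N8-C4 rises to a double bond. At the saddle point the reacting atoms C6, N8, C4 and O5 form a ring of four atoms.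

The saddle point and the minima on both sides of it are optimised at B3LYP-D3(BJ)/def2-SVP, and every other level is a single point on those geometries. How high is the climb, and how much does its number move when we change the level? Before any energy goes on the board we fix our convention: unless something else is named, an energy here is an electronic energy at B3LYP-D3(BJ)/def2-SVP in the gas phase, and a barrier is counted from the minimum at the reactant end of the path.

We start with the geometry's own level, where the calculation finds a barrier in electronic energy above the minimum at the reactant end of the path at B3LYP-D3(BJ)/def2-SVP in the gas phase that comes to 56.4 kcal/mol. For the two ends of the path we write down a 26.7 kcal/mol reaction energy in electronic energy between the minima at the two ends of the path at B3LYP-D3(BJ)/def2-SVP in the gas phase.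

Next we keep the basis set and take the dispersion correction out of the name. The single points yield a barrier in electronic energy above the minimum at the reactant end of the path at B3LYP/def2-SVP//B3LYP-D3(BJ)/def2-SVP in the gas phase that comes to 55.5 kcal/mol. Beside it stands a 25.3 kcal/mol reaction energy in electronic energy between the minima at the two ends of the path at B3LYP/def2-SVP//B3LYP-D3(BJ)/def2-SVP in the gas phase. As for the shift, in electronic energy in the gas phase, the change from B3LYP-D3(BJ)/def2-SVP to B3LYP/def2-SVP//B3LYP-D3(BJ)/def2-SVP moves the barrier, counted from the minimum at the reactant end of the path, by 0.9 kcal/mol, which counts as about the same.

What does the third level say, with another functional and another basis set? We obtain a barrier in electronic energy above the minimum at the reactant end of the path at ωB97M-V/def2-TZVP//B3LYP-D3(BJ)/def2-SVP in the gas phase that comes to 55.8 kcal/mol. For the two minima this comes with a 24.4 kcal/mol reaction energy in electronic energy between the minima at the two ends of the path at ωB97M-V/def2-TZVP//B3LYP-D3(BJ)/def2-SVP in the gas phase. Set against our starting level, in electronic energy in the gas phase, the change from B3LYP-D3(BJ)/def2-SVP to ωB97M-V/def2-TZVP//B3LYP-D3(BJ)/def2-SVP moves the barrier, counted from the minimum at the reactant end of the path, by 0.6 kcal/mol, which counts as about the same.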